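The drawn structures come first. In `N#C[C@H:7]([NH2:8])[CH:5]1[CH2:3][CH2:2]1` the carbon C7 carries three things besides its hydrogen: a cyano group, the primary amine nitrogen N8, and the ring carbon C5 of a cyclopropyl group. C5 is bonded to the two ring methylenes C3 and C2, and these are bonded to each other, which closes the three-membered ring.

The product is `N#C[CH-:7][NH2+:8][CH2:2][CH:5]=[CH2:3]`. Here N8 holds an allyl chain through C2 and bears a formal positive charge, while C7 keeps its cyano group and bears a formal negative charge. Reading one drawing against the other names the bonds. N8-C2 forms. C7-C5 breaks. C3-C2 breaks, and the ring is gone. C5-C3 rises to a double bond. The whole change is drawn as `N#C[C@H:7]([NH2:8])[CH:5]1[CH2:3][CH2:2]1>>N#C[CH-:7][NH2+:8][CH2:2][CH:5]=[CH2:3]`.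

The saddle point and the minima on both sides of it were optimised at B3LYP-D3(BJ)/def2-SVP, and every other level is a single point on those structures. How high is the climb to this saddle point? By how much does the answer differ when a second or a third level is asked about the same structures?

A word on conventions opens the energies: what follows is electronic energy at B3LYP-D3(BJ)/def2-SVP in the gas phase wherever nothing else is named, with each barrier counted from the minimum at the reactant end of the path.

The shifts are told ahead of the barriers. Taking the levels one after another, set against B3LYP-D3(BJ)/def2-SVP, M06-2X/def2-TZVP//B3LYP-D3(BJ)/def2-SVP raises the barrier, counted from the minimum at the reactant end of the path, by 10.7 kcal/mol, both in electronic energy in the gas phase. For the third level, set against B3LYP-D3(BJ)/def2-SVP, ωB97M-V/def2-TZVP//B3LYP-D3(BJ)/def2-SVP raises the barrier, counted from the minimum at the reactant end of the path, by 10.0 kcal/mol, both in electronic energy in the gas phase.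

Now the barriers themselves, in the same order of levels: with the saddle point and the minima on both sides kept as optimised at B3LYP-D3(BJ)/def2-SVP, the barrier in electronic energy above the minimum at the reactant end of the path in the gas phase comes to 78.0 kcal/mol at B3LYP-D3(BJ)/def2-SVP, 88.7 kcal/mol at M06-2X/def2-TZVP and 88.0 kcal/mol at ωB97M-V/def2-TZVP.

What remains is the energy of the charge-separated product against the starting amine. At the geometry's own level the calculation finds a reaction energy of 44.2 kcal/mol in electronic energy between the minima at the two ends of the path at B3LYP-D3(BJ)/def2-SVP in the gas phase. The second level has a reaction energy of 48.6 kcal/mol in electronic energy between the minima at the two ends of the path at M06-2X/def2-TZVP//B3LYP-D3(BJ)/def2-SVP in the gas phase. The third level comes out with a reaction energy of 47.9 kcal/mol in electronic energy between the minima at the two ends of the path at ωB97M-V/def2-TZVP//B3LYP-D3(BJ)/def2-SVP in the gas phase.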